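`COC/[C:9](C)=[S+:1]/[O-:7].CC(=O)[C:4]#[CH:3]`

On C9 of the sulfine `COC/[C:9](C)=[S+:1]/[O-:7]` sit a methyl group and a methoxymethyl group, and C9 is doubly bonded to S1. The methoxymethyl group stands trans to O7 across that double bond, and the methyl group stands cis to it. S1 carries a formal positive charge and the terminal atom O7 a formal negative one. The chain C9, S1, O7 thus has a carbon at one end and an oxygen at the other. The partner `[CH:3]#[C:4]C(C)=O` is a terminal alkyne: C3 carries a hydrogen, and C4 carries an acetyl group. The reaction as drawn, with labels on the reacting atoms, is `COC/[C:9](C)=[S+:1]/[O-:7].CC(=O)[C:4]#[CH:3]>>COC[C@@:9]1(C)[S:1][O:7][C:4](C(C)=O)=[CH:3]1`. In this step C9-C3 forms and O7-C4 forms: the carbon end of the chain joins the hydrogen-bearing alkyne carbon, and the oxygen end joins the acetyl-bearing one. C9-S1 drops to a single bond, and C3-C4 drops from a triple to a double bond. S1 and O7 stay joined to each other, and the drawn product carries no formal charges. That product, `COC[C@:9]1(C)[CH:3]=[C:4](C(C)=O)[O:7][S:1]1`, contains a five-membered ring made up of one sulfur, one oxygen and three carbons. Going round the ring, the atoms run C9, S1, O7, C4, C3 and back to C9, with the double bond between C4 and C3. C9 is now a stereocentre with four different neighbours: S1, C3, the methyl group and the methoxymethyl group. Both of these groups stay on C9, the ring carbon bonded to S1. The acetyl group stays on C4, next to O7, and the hydrogen stays on C3, next to C9. 43 reactions that we have computed ourselves make up a card of this reaction's class: each, as drawn, a 1,3-dipolar cycloaddition of a sulfine (a thiocarbonyl oxide) to an alkyne, each with a path that joins its two ends; all of them are computed here along the path that bonds the substituted carbon of the alkyne to the oxygen end of the dipole, and vary in the group trans to the oxygen on the thiocarbonyl S-oxide's methyl-bearing carbon and in the group on the triple bond. At ωB97M-V/def2-TZVP//B3LYP-D3(BJ)/def2-SVP in the gas phase, all energies are electronic; a barrier counts from the separated molecules. On the card the middle eight tenths of the barriers run from 18.5 kcal/mol to 23.8 kcal/mol, around a median of 21.2 kcal/mol. With each member left out in turn, the median of the others misses its barrier by 1.7 kcal/mol on the mean and comes within two kcal/mol for 60% of them. For this reaction the estimate, the median of the other members, is 21.3 kcal/mol. The barrier from the calculation itself is 20.4 kcal/mol. That lies inside the span of the card's middle eight tenths. The estimate missed by 0.9 kcal/mol, too high; that is smaller than the card's mean error of 1.7 kcal/mol. At the saddle point, C9-C3 measures 2.06 Å to 2.26 Å in eight of ten of the card's reactions, 2.13 Å by the card's estimate and 2.09 Å in the calculation; O7-C4 measures 2.08 Å to 2.44 Å in eight of ten of the card's reactions, 2.28 Å by the card's estimate and 2.36 Å in the calculation. The saddle point is early, judged by how far the bond changes have come.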